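A: The forecaster could see the structures, the bonds that change, the level and the medium; it could see no number of the calculation. The step as drawn is `CO/C=C(F)/[CH:7]=[CH:4]\[CH:3]=[CH:9]/[CH3:5]>>CO/C=C(\F)[CH2:7]/[CH:4]=[CH:3]\[CH:9]=[CH2:5]`.

B: Read the drawing for me.

A: C5 is a methyl carbon at one end of the chain C5, C9, C3, C4, C7. C7 is bonded to a carbon that bears fluorine, and that carbon is double-bonded to a carbon bearing a methoxy group. The H5-C5 bond breaks and the H5-C7 bond forms. C5-C9 rises to a double bond and C9-C3 drops to a single bond. C3-C4 rises to a double bond and C4-C7 drops to a single bond.

B: And the class?

A: As drawn, from left to right, this step is a [1,5]-sigmatropic hydrogen shift.

B: What would someone holding only this drawing say about the height of the climb?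

A: The forecaster reasoned that the fluorinated group on C7 would donate into the transition state and lower the barrier. The forecaster reasoned that C7 would turn tetrahedral in the product and cut that group off from the diene. It argued that this lost conjugation would push the barrier the other way. The forecaster assumed that the cis geometry would already bring C5 and C7 within reach. The forecaster concluded from these points that a single figure could be named for the barrier.

B: And the look of the transition state?

A: The forecaster argued that the lost conjugation would make the step endothermic and would displace the transition state toward the product. It expected H5-C5 to be stretched and H5-C7 to stay somewhat longer.

B: So a late one?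

A: The forecaster concluded that the two partial bonds would be close enough in length to call the transition state central.

B: Now the calculation. Which energies come out?

A: Barriers are counted from the reactant at its lowest located minimum; unless something else is named they are given in enthalpy, in the gas phase, at ωB97X-D/def2-SVP//B3LYP-D3(BJ)/def2-SVP. Across the step the calculation has a reaction energy in enthalpy between the separate, relaxed molecules of the two sides at ωB97X-D/def2-SVP//B3LYP-D3(BJ)/def2-SVP in the gas phase that comes to 5.7 kcal/mol.

B: And the climb?

A: The saddle point stands at a 37.2 kcal/mol barrier in enthalpy above the reactant at its lowest located minimum at ωB97X-D/def2-SVP//B3LYP-D3(BJ)/def2-SVP in the gas phase. The blind forecast of 34.0 kcal/mol for the barrier in enthalpy above the reactant at its lowest located minimum at ωB97X-D/def2-SVP//B3LYP-D3(BJ)/def2-SVP in the gas phase came out 3.2 kcal/mol too low.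

B: On to the geometry, beginning with the bond that forms.

A: The path takes this bond to an H5-C7 distance of 1.10 Å at the product end of the path, from an H5-C7 distance of 1.45 Å at the transition state. The forecast of 1.45 Å for H5-C7 came out exactly right, which counts as a hit.

B: And the bond that breaks?

A: The path begins with an H5-C5 distance of 1.10 Å at the reactant end of the path and passes through an H5-C5 distance of 1.44 Å at the transition state. The forecast of 1.38 Å for H5-C5 came out 0.06 Å too short, which counts as a hit. H5-C7 at the transition state, 1.45 Å, and H5-C5, 1.44 Å, are about the same.

B: What of the bonding itself?

A: For this part, bond orders are Wiberg bond orders in the IAO basis and charges are IAO charges, at B3LYP-D3(BJ)/def2-SVP. The two bonds to H5 show H5-C7 with a bond order of 0.44 at the transition state and H5-C5 with a bond order of 0.46.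

B: And the chain between the two ends?

A: Along it the optimised structure has C5-C9 with a bond order of 1.42 and C3-C4 with a bond order of 1.52. Beside them stand C9-C3 with a bond order of 1.40 and C4-C7 with a bond order of 1.29.

B: Which charges belong to the atoms at the moving hydrogen?

A: The hydrogen itself shows H5 with a charge of 0.14 e at the reactant end of the path and then H5 with a charge of 0.14 e at the transition state. The carbon it leaves shows C5 with a charge of -0.39 e at the reactant end of the path and then C5 with a charge of -0.34 e at the transition state. The carbon it reaches shows C7 with a charge of -0.16 e at the reactant end of the path and then C7 with a charge of -0.22 e at the transition state.

B: Does the path pause anywhere?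

A: The path runs in one stage, and along the path H5-C5 and H5-C7 change together. The saddle point carries a synchronicity of 0.96 at the transition state.

B: How far have the two bonds to H5 come there?

A: H5-C7 has covered 48% of the way to its product bond order at the transition state, and H5-C5 has covered 52% of the way to its product bond order. The two forming and breaking bonds have made 50% of their change in bond order on average. The blind forecast that the transition state would be central holds: this is a central transition state.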